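I start with what is drawn. The reactant is `N[O:5][C:1](=O)[N:2]=[C:7](N)N`. C1 is a carbonyl carbon. It carries O5 on one side and N2 on the other. O5 bears an amino group. N2 is doubly bonded to C7, and C7 carries two amino groups. The product is `N[O:5][C:7](N)(N)[N:2]=[C:1]=O`. There O5 sits on C7, which keeps both amino groups and N2. C1 keeps only N2 and its own oxygen.

Now the bonds. C7-O5 forms. C1-O5 breaks. C7-N2 drops to a single bond. C1-N2 rises to a double bond. The reacting atoms C1, O5, C7 and N2 make a ring of four atoms at the transition state. O5 moves from one carbon to the other across N2.

What would one expect from the structures alone? The forecaster reasoned that C7 could accept O5 while electrons are pushed onto N2. It reasoned that the two amino groups on C7 would steady positive character growing there. It thought that O5 would be nucleophilic enough to add. The forecaster expected the new bond to O5 to develop while the old one had yet to lengthen. The forecaster pictured an addition followed by expulsion, with no intermediate expected between them. The path should then run in two stages across a single saddle. The forecaster judged that the product should lie above the reactant, and it inferred that the saddle would look like the product. The forecaster concluded that a four-membered ring, a weak nucleophile and a costly product should give a high barrier.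

I need conventions before I walk the path. On energies, barriers are counted from the minimum at the reactant end of the path; unless something else is named they are given in electronic energy, in the gas phase, at B3LYP-D3(BJ)/def2-SVP. On bonds, by bond order is meant the Wiberg bond order in the IAO basis.

I look at the two bonds to O5 in the middle of the stretch. The calculation gives this much: 50% into the stretch of the path in which the bonds change, the electronic energy at B3LYP-D3(BJ)/def2-SVP in the gas phase stands at 32.0 kcal/mol above the minimum at the reactant end of the path; C7-O5 is 2.14 Å long (bond order 0.13), C1-O5 is 1.67 Å long (0.61).

Where is the top? The calculation places it: the transition state comes at 68% of the stretch of the path in which the bonds change. Its height comes out as a barrier in electronic energy above the minimum at the reactant end of the path at B3LYP-D3(BJ)/def2-SVP in the gas phase that comes to 38.0 kcal/mol. On the same geometries the calculation also gives a barrier in electronic energy above the minimum at the reactant end of the path at ωB97M-V/def2-TZVP//B3LYP-D3(BJ)/def2-SVP in the gas phase that comes to 39.1 kcal/mol. On the height: the blind forecast of 38.0 kcal/mol for the barrier in electronic energy above the minimum at the reactant end of the path at B3LYP-D3(BJ)/def2-SVP in the gas phase came out exactly right, which counts as a hit.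

How do the two bonds to O5 stand at the top? By the bond orders, C1-O5 is further along than C7-O5 at the transition state. On the position of the saddle: the blind forecast that the transition state would be late does not hold: judged by how far the bond changes have come, the transition state is central.

I step past the top and look at O5 again. In the calculation, 76% into the stretch of the path in which the bonds change, the electronic energy at B3LYP-D3(BJ)/def2-SVP in the gas phase stands at 36.5 kcal/mol above the minimum at the reactant end of the path; C7-O5 is 1.84 Å long (bond order 0.48), C1-O5 is 2.10 Å long (0.17).

Now the midpoints of the two changes. For the bond being made, C7-O5 reaches half of its change at 73% of the stretch of the path in which the bonds change. For the bond being given up, C1-O5 reaches half of its change at 57% of that stretch. On the sequence: the blind forecast that C7-O5 would change before C1-O5 along the path has the numbers leaning against it: they put C1-O5 ahead, though not by enough on every measure for a firm call. On the shape of the path: the forecast that the path would run in two stages does not hold: along the path the bonds change in one stage.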